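`[CH2:1]=[S+:4][O-:8].OC[C:9]#[CH:3]`

We begin with the ring of five atoms in which the bonds change: going round, C1, S4, O8, C3, C9, and back to C1. Let us put the whole reaction on the board: `[CH2:1]=[S+:4][O-:8].OC[C:9]#[CH:3]>>OC[C:9]1=[CH:3][O:8][S:4][CH2:1]1`. The step drawn here, read from left to right, is a 1,3-dipolar cycloaddition of a sulfine (a thiocarbonyl oxide) to an alkyne.

We read the left side slowly. In the sulfine, C1 is a methylene end, doubly bonded to S4. S4 carries the formal positive charge, and O8, singly bonded to S4, carries the formal negative charge. In the alkyne, C9 and C3 are joined by a triple bond. C3 carries a hydrogen, and C9 carries a methylene group that ends in a hydroxyl group.

Now the right side. Two bonds form: C1-C9 closes one side of the ring, and O8-C3 closes the other. C1-S4 drops to a single bond, and the triple bond C9-C3 drops to a double bond. S4-O8 is drawn single on both sides, and we leave it at that for now. The drawn product carries no formal charges: it is a five-membered ring with the hydroxymethyl group on C9, and S4 holds two single bonds, one to C1 and one to O8.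

That much we can read from the drawings. Two conventions come next. Unless the sentence names something else, read every energy as electronic energy at B3LYP-D3(BJ)/def2-SVP in the gas phase and every barrier as measured from the complex of the two partners. By bond order is meant the Wiberg bond order in the IAO basis.

Now we follow the path from the reactant end. Where does the transition state lie in the stretch in which the bonds change? 35% of the stretch of the path in which the bonds change lies before the transition state. Our eyes go to C1 and C9, and to O8 and C3. 35% of the way along the stretch of the path in which the bonds change, the electronic energy at B3LYP-D3(BJ)/def2-SVP in the gas phase lies 18.8 kcal/mol above the complex of the two partners; C1-C9 measures 2.19 Å (bond order 0.35), O8-C3 measures 2.18 Å (0.30).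

How high is the barrier? The calculation gives an 18.8 kcal/mol barrier at B3LYP-D3(BJ)/def2-SVP in the gas phase, in electronic energy, above the complex of the two partners. Beside it stands a 26.0 kcal/mol barrier at ωB97M-V/def2-TZVP//B3LYP-D3(BJ)/def2-SVP in the gas phase, in electronic energy, above the complex of the two partners.

How do we grade this transition state, early or late? Early or late is judged here by the bond orders: on average the two forming bonds have come 30% of their way at the transition state (early under 40%, late over 60%), which makes it early; the place on the way, in per cent of the stretch, is a second measure. The path runs in one stage.

We stay with the same four atoms, C1, C9, O8 and C3, and move on down the stretch. 77% of the way along the stretch of the path in which the bonds change, the electronic energy at B3LYP-D3(BJ)/def2-SVP in the gas phase lies 16.9 kcal/mol below the complex of the two partners; C1-C9 measures 1.69 Å (bond order 0.91), O8-C3 measures 1.74 Å (0.83). The path goes on beyond the point at 77% of that stretch: the energy there is still 42.3 kcal/mol above the minimum at the product end of the path. The computed step carries a reaction energy of -59.2 kcal/mol at B3LYP-D3(BJ)/def2-SVP in the gas phase, in electronic energy, between the minima at the two ends of the path. Oxidised sulfur needs a larger basis than def2-SVP. This step's reaction energy is better taken from ωB97M-V/def2-TZVP, which on the same geometries gives -47.9 kcal/mol.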